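In `C[N+:1](C)([CH2-:5])[CH2:4][CH:8](C)C>>C[N:1](C)[CH3:5].C[C:8](C)=[CH2:4]`, which breaking bond has the lead at the transition state, H8-C8 or C4-N1? As drawn, from left to right, this step is an alpha',beta elimination of a free ammonium ylide over five centres, the ylide carbon taking the beta hydrogen, giving an alkene and a tertiary amine.

The drawn structures fix what has to be accounted for. N1 bears a formal positive charge and carries two methyl groups, the methylene carbon C5 with its formal negative charge, and the methylene carbon C4. C4 is joined to C8, and C8 bears two methyl groups and H8. H8-C5 forms, while H8-C8 and C4-N1 break. C5 ends as a methyl group of the tertiary amine `C[N:1](C)[CH3:5]`, and C8-C4 rises to a double bond in the alkene `[CH2:4]=[C:8](C)C`. Does H8 travel across while C4-N1 is still short, or does that bond stretch open while H8 stays on C8?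

The saddle point has H8-C5 at 2.20 Å and H8-C8 at 1.12 Å and C4-N1 at 1.92 Å at the transition state. For comparison, the path begins with H8-C8 at 1.10 Å at the reactant end of the path and C4-N1 at 1.53 Å.

Bond orders offer a second measure, and here bond orders are Wiberg bond orders in the IAO basis and charges are IAO charges, at B3LYP-D3(BJ)/def2-SVP. How far has each bond come? C4-N1 stands at 40% of its change in bond order at the transition state, and H8-C8 stands at 7% of its change in bond order. At the transition state, H8-C8 is less advanced than C4-N1, and H8-C8 and H8-C5 are about equally far along at the transition state. The three forming and breaking bonds have made 18% of their change in bond order on average at the transition state, and this is an early transition state.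

Where does the negative charge stand along the way? The ylide carbon has -0.68 e on C5 at the reactant end of the path and -0.52 e on C5 at the transition state. The carbon leaving nitrogen has -0.15 e on C4 at the reactant end of the path and -0.27 e on C4 at the transition state.

How high is the climb to this saddle point, and where does the step end? Throughout, the level is ωB97M-V/def2-TZVP//B3LYP-D3(BJ)/def2-SVP in the gas phase, the energies are given in electronic energy and a barrier is counted from the minimum at the reactant end of the path, unless something else is named. In the calculation, the barrier in electronic energy above the minimum at the reactant end of the path in the gas phase, always with the saddle point and the minima on both sides as optimised at B3LYP-D3(BJ)/def2-SVP, comes to 5.1 kcal/mol at B3LYP-D3(BJ)/def2-SVP, 13.7 kcal/mol at M06-2X/def2-TZVP, 8.7 kcal/mol at PBE0-D3(BJ)/def2-TZVP, 12.4 kcal/mol at ωB97X-D/6-311+G(d,p) and 14.1 kcal/mol at ωB97M-V/def2-TZVP. The step closes with a reaction energy that comes to -44.2 kcal/mol in electronic energy between the minima at the two ends of the path at ωB97M-V/def2-TZVP//B3LYP-D3(BJ)/def2-SVP in the gas phase.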